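Let us start with what the forecaster had on the board and what it lacked. It had the two drawn structures, `CC(C)COC(O)C=O` going to `CC(C)(CO)COC=O`, the list of bonds that change, and the method to be used. It had no geometry, no energy, no bond order. Here is the labelled reaction, so that we all use the same atom names: `C[CH:4](C)CO[CH:6]([OH:7])[CH:1]=[O:8]>>C[C:4](C)(CO[CH:6]=[O:7])[CH2:1][OH:8]`.

We read the drawing ourselves. C1 is the aldehyde carbon, and it is bonded to C6, the carbon that carries the hydroxyl group O7-H7 and the ether oxygen. C4 is the tertiary carbon with two methyl groups and H4. Between C4 and C6 lie a methylene group and the ether oxygen. In the product C1 is attached to C4, it carries the former H4, and its oxygen O8 carries the former H7. Three bonds form and three break.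

Now the forecaster's reasoning. The forecaster judged the carbon migration to be the costliest part of the step. It reasoned that the chain would have to curl up to bring the two carbons within bonding distance. The forecaster pictured the tertiary carbon giving up a hydrogen and taking on a carbon with nothing to stabilise either partner. It thought that the several motions would not help one another electronically, and, mistakenly, that the ether oxygen and the alkyl groups would offer no delocalisation for transient charge (a lone pair on that oxygen can delocalise positive charge at C6, and the alkyl groups can do so at C4 by hyperconjugation). From this it expected a barrier beyond thermal reach. The new carbon-carbon bond should still be long at the saddle point, it argued. The hydroxyl hydrogen was expected roughly midway between the two oxygens, slightly toward its destination. The forecaster assumed that heavy-atom reorganisation would dominate, so that the transition state should be central.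

We turn to the optimised saddle point and begin with the hydroxyl hydrogen. On its old side we find O7-H7 measuring 0.98 Å at the reactant end of the path, and then O7-H7 measuring 1.48 Å at the transition state. On the side of the aldehyde oxygen the structure has O8-H7 measuring 1.04 Å. The forecast of 1.22 Å for O8-H7 is 0.18 Å longer than the calculated value.

Next the carbon that migrates. The bond it leaves starts with C1-C6 measuring 1.54 Å at the reactant end of the path and is found with C1-C6 measuring 1.90 Å at the transition state. For the bond it makes, the geometry shows C4-C1 measuring 1.95 Å. On this carbon-carbon distance, the forecast of 2.15 Å for C4-C1 is 0.20 Å longer than the calculated value.

H4 is the remaining traveller. The saddle point has C4-H4 measuring 1.39 Å and C1-H4 measuring 1.18 Å.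

How high does all of this lie? A word on conventions: energies are given in electronic energy at ωB97M-V/def2-TZVP//B3LYP-D3(BJ)/def2-SVP in the gas phase, unless something else is named, and a barrier is counted from the minimum at the reactant end of the path. For the step as a whole the calculation finds a reaction energy of -20.3 kcal/mol in electronic energy between the minima at the two ends of the path at ωB97M-V/def2-TZVP//B3LYP-D3(BJ)/def2-SVP in the gas phase. The climb is a barrier in electronic energy above the minimum at the reactant end of the path at ωB97M-V/def2-TZVP//B3LYP-D3(BJ)/def2-SVP in the gas phase that comes to 77.5 kcal/mol. The blind forecast of 96.0 kcal/mol for the barrier in electronic energy above the minimum at the reactant end of the path at ωB97M-V/def2-TZVP//B3LYP-D3(BJ)/def2-SVP in the gas phase lies 18.5 kcal/mol over the calculated value.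

One question is left on the board: where along the path does the saddle point sit? For that we need bond orders; charges are IAO charges and bond orders are Wiberg bond orders in the IAO basis, at B3LYP-D3(BJ)/def2-SVP. For the hydrogen between the oxygens, O8-H7 has covered 78% of the way to its product bond order at the transition state, and O7-H7 has covered 78% of the way to its product bond order. For the carbon skeleton, C4-C1 has covered 45% of the way to its product bond order, and C1-C6 has covered 40% of the way to its product bond order. Over the whole set, the several forming and breaking bonds have made 62% of their change in bond order on average. As to position, the blind forecast that the transition state would be central does not hold: this is a late transition state.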